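What can be trusted before any calculation? The drawing: `CC[N+:7](=[CH2:6])[O-:5].C/[CH:2]=[CH:1]/C(F)(F)F>>CC[N:7]1[CH2:6][C@H:1](C(F)(F)F)[C@@H:2](C)[O:5]1`. C1 bears a trifluoromethyl group and C2 a methyl group. N7 carries an ethyl group, C6 is a methylene end, and O5 is formally negative beside a formally positive N7.

As drawn, from left to right, this step is a 1,3-dipolar cycloaddition of a nitrone to an alkene.

Partner A is `[CH2:6]=[N+:7]([O-:5])CC`, which bears O5, C6 and N7, and partner B is `C/[CH:2]=[CH:1]/C(F)(F)F`, which bears C1 and C2.

What must change? C6-C1 forms and O5-C2 forms. C6-N7 drops to a single bond and C1-C2 drops to a single bond. Joining both ends of partner A to partner B closes a ring of five atoms.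

What should one expect from these structures before seeing a number? The forecaster reasoned that the trifluoromethyl group would withdraw electron density from partner B. The forecaster concluded that C6-C1 would be the more developed bond at the transition state, since the main electronic stabilization was expected to arise through it. The forecaster reasoned that O5-C2 would lag, since it would join a less polarizable oxygen to a carbon carrying an electron-donating methyl group. The carbon-oxygen bond would then be noticeably longer than the carbon-carbon bond at the transition state. The forecaster thought that the trifluoromethyl group would activate the alkene somewhat, and that the disubstituted trans alkene would add some cost to the barrier.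

Is there a saddle point to test all this on? The calculation locates one with a single imaginary frequency of 374i cm-1, an endo structure in which the reacting atoms form a ring of five atoms. Endo and exo go by the alkene's methyl group here, and not by its trifluoromethyl group. How long are the two forming bonds there? The optimised structure has C6-C1 at 2.23 Å and O5-C2 at 2.06 Å at the transition state. The forecast of 2.20 Å for C6-C1 turned out 0.03 Å too short, which counts as a hit. Turning to the carbon-oxygen distance, the forecast of 2.40 Å for O5-C2 turned out 0.34 Å too long.

A distance alone does not say how much bonding exists. So how far has each bond come? Bond orders are Wiberg bond orders in the IAO basis and charges are IAO charges, at B3LYP-D3(BJ)/def2-SVP. Read that way, the structure has C6-C1 with a bond order of 0.36 at the transition state and O5-C2 with a bond order of 0.37. As a share of the whole change, C6-C1 has made 37% of its change in bond order, and O5-C2 has made 39% of its change in bond order. The blind forecast that C6-C1 would be further along than O5-C2 at the transition state does not hold: O5-C2 and C6-C1 are about equally far along at the transition state.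

Does either bond run on its own along the path? Along the path O5-C2 and C6-C1 change together, and along the path the bonds change in one stage. What of the bonds already present in the partners? At this point the structure has C6-N7 with a bond order of 1.40 at the transition state, N7-O5 with a bond order of 1.21 and C1-C2 with a bond order of 1.47. Where between reactant and product does the saddle point lie? On average the two forming bonds stand at 38% of their change in bond order, and the transition state is early.

How high is the climb, then? Energies are given in electronic energy at ωB97M-V/def2-TZVP//B3LYP-D3(BJ)/def2-SVP in the gas phase and a barrier is counted from the separated molecules, unless something else is named. The computed height is an 11.1 kcal/mol barrier at ωB97M-V/def2-TZVP//B3LYP-D3(BJ)/def2-SVP in the gas phase, in electronic energy, above the separated molecules. The blind forecast of 14.5 kcal/mol for the barrier in electronic energy above the separated molecules at ωB97M-V/def2-TZVP//B3LYP-D3(BJ)/def2-SVP in the gas phase turned out 3.4 kcal/mol too high.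

What does it cost to bend each partner into shape? The electronic distortion energy of partner A at B3LYP-D3(BJ)/def2-SVP in the gas phase, 14.8 kcal/mol, is larger than that of partner B, 11.3 kcal/mol. And what pays for that bending? The 14.8 kcal/mol of electronic energy to distort partner A, the 11.3 kcal/mol of electronic energy to distort partner B and the electronic interaction energy of -20.4 kcal/mol between them add up to the barrier of 5.7 kcal/mol in electronic energy above the separated molecules at B3LYP-D3(BJ)/def2-SVP in the gas phase.

One question remains: where does the step end? The calculation closes the path with a -35.8 kcal/mol reaction energy at ωB97M-V/def2-TZVP//B3LYP-D3(BJ)/def2-SVP in the gas phase, in electronic energy, between the separate, relaxed molecules of the two sides.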